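Here is my step: `C[C:4]1(C)[C:6](C(F)F)=[CH:5][CH2:3][S:7]1(=O)=O>>C[C:4](C)=[C:6](C(F)F)[CH:5]=[CH2:3].O=[S:7]=O`. Two bonds have to break: C4-S7 and C3-S7. No bond forms between atoms that start apart. The step drawn here, read from left to right, is a cheletropic loss of sulfur dioxide from a 3-sulfolene to a diene.

I read the structure next. The ring of the reactant has five atoms. Going round it, I meet S7, C4, C6, C5 and C3. S7 carries two oxygens. C4 carries two methyl groups and no hydrogen. C3 is a methylene end with two hydrogens. C6 carries the difluoromethyl group, and C5 carries one hydrogen. So the two carbons on sulfur are differently substituted.

The carbon chain has to change as well. C6-C5 drops to a single bond. C4-C6 rises to a double bond. C5-C3 rises to a double bond.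

I have several open questions. Does the path pass through an intermediate? How long are the two carbon-sulfur bonds at the saddle point? How far have they gone there? How high is the climb, and where does the step end?

I take the shape of the path now. The path has a single stage.

Next come the two bonds. The optimised reactant has C4-S7 at 1.88 Å at the reactant end of the path and C3-S7 at 1.84 Å. Now the saddle point. C4-S7 at the transition state, 2.31 Å, is shorter than C3-S7, 2.41 Å.

How far have these bonds gone in terms of bond order? Bond orders are Wiberg bond orders in the IAO basis and charges are IAO charges, at B3LYP-D3(BJ)/def2-SVP. The bond order of C4-S7 at the transition state, 0.32, and that of C3-S7, 0.29, are about the same. The two breaking bonds have made 59% of their change in bond order on average at the transition state. The calculation also reports a synchronicity of 0.96 at the transition state.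

What about the carbon chain at this point? I read a C4-C6 bond order of 1.29 at the transition state, a C5-C3 bond order of 1.42 and a C6-C5 bond order of 1.46.

What happens to the charge on sulfur? The path starts with S7 with a charge of 1.88 e at the reactant end of the path and reaches S7 with a charge of 1.48 e at the transition state.

Where does the saddle point lie between the two ends? The transition state is central.

I turn to the energy. The setting, unless another is named: free energy (low modes after Grimme, 1 atm), M06-2X/def2-TZVP//B3LYP-D3(BJ)/def2-SVP, the gas phase, with a barrier measured from the minimum at the reactant end of the path. The calculation puts the climb at a 31.7 kcal/mol barrier at M06-2X/def2-TZVP//B3LYP-D3(BJ)/def2-SVP in the gas phase, in free energy (low modes after Grimme, 1 atm), above the minimum at the reactant end of the path. The step ends with an 8.6 kcal/mol reaction energy at M06-2X/def2-TZVP//B3LYP-D3(BJ)/def2-SVP in the gas phase, in free energy (low modes after Grimme, 1 atm), between the minima at the two ends of the path.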